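Start with what sits on each reacting carbon. In the alkene `[CH2:7]=[CH:2]O[Si](C)(C)C`, C2 carries a trimethylsilyloxy group and one hydrogen, while C7 at the other end of the double bond is a plain methylene end with two hydrogens. In the other partner `[CH:8]#[N+:4][CH2-:9]`, C8 carries one hydrogen and is joined to N4 by a triple bond. N4 has the formal plus charge, and C9 on its other side is a methylene carbon with the formal minus charge. So the chain C8, N4, C9 has carbon at both ends, and the alkene offers two carbons to meet them.

With the labels on, the step as drawn is `[CH:8]#[N+:4][CH2-:9].C[Si](C)(C)O[CH:2]=[CH2:7]>>C[Si](C)(C)O[C@@H:2]1[CH:8]=[N:4][CH2:9][CH2:7]1`. The step drawn here, read from left to right, is a 1,3-dipolar cycloaddition of a nitrile ylide to an alkene.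

Two bonds form: C8-C2 forms between the end of the chain with one hydrogen and the oxygen-bearing carbon, and C9-C7 forms between the two methylene carbons. C2-C7 drops to a single bond. The trimethylsilyloxy group stays on C2, and as drawn no bond to it forms or breaks. The drawn product has a five-membered ring with one nitrogen and four carbons in it. In that ring C2 is bonded to C8, so the oxygen-bearing carbon sits right next to the carbon of the carbon-nitrogen double bond.

For what comes now, energies are given in electronic energy at B3LYP-D3(BJ)/def2-SVP in the gas phase and a barrier is counted from the complex of the two partners, unless something else is named. Likewise, charges are IAO charges and bond orders are Wiberg bond orders in the IAO basis.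

For the path, the atoms to watch are the pair C8 and C2 and the pair C9 and C7. The point at 26% of the stretch of the path in which the bonds change has an electronic energy at B3LYP-D3(BJ)/def2-SVP in the gas phase of 11.8 kcal/mol above the complex of the two partners, with 2.51 Å for C8-C2 (bond order 0.17), 2.49 Å for C9-C7 (0.18).

Where does the transition state lie? The transition state is reached at 35% of the stretch of the path in which the bonds change. How high is the barrier there? The calculation gives a barrier that comes to 12.7 kcal/mol in electronic energy above the complex of the two partners at B3LYP-D3(BJ)/def2-SVP in the gas phase. Beside it stands a barrier that comes to 13.6 kcal/mol in electronic energy above the complex of the two partners at ωB97M-V/def2-TZVP//B3LYP-D3(BJ)/def2-SVP in the gas phase. How far have the two forming bonds come at that point? At the transition state the two forming bonds stand, on average, at 27% of their change in bond order; under 40% counts as early and over 60% as late, so it is early; the per cent of the stretch measures something else, the place on the way.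

C8-C2 and C9-C7 are again the bonds to watch, on the product side of the transition state. The point at 98% of the stretch of the path in which the bonds change has an electronic energy at B3LYP-D3(BJ)/def2-SVP in the gas phase of 48.5 kcal/mol below the complex of the two partners, with 1.72 Å for C8-C2 (bond order 0.89), 1.65 Å for C9-C7 (0.96). From the point at 98% of that stretch the energy has 11.4 kcal/mol yet to fall to the minimum at the product end of the path. The step has a reaction energy of -59.9 kcal/mol in electronic energy between the minima at the two ends of the path at B3LYP-D3(BJ)/def2-SVP in the gas phase. With the geometries unchanged, a better level, ωB97M-V/def2-TZVP, gives this step a reaction energy of -68.4 kcal/mol.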